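How high is the barrier when this bromine-bearing ketene adds to this aldehyde, and what does the transition state look like?

The forecaster thought of a ketene-aldehyde cycloaddition that would run as one concerted but highly asynchronous event. Before we follow that thought, let us name the players and read the drawing: partner A is `O=[C:1]=[CH:8]Br`, which bears C1 and C8, and partner B is `COC[CH:4]=[O:6]`, which bears C4 and O6. In partner A, C1 is the central carbon of the ketene, and C8 carries the bromine. In partner B, C4 is the aldehyde carbon, which carries the methoxymethyl group, and O6 is its oxygen. The product as drawn has a four-membered ring made of C1, C8, C4 and O6. C8-C4 and C1-O6 are the new bonds, while C8-C1 and C4-O6 each drop to a single bond.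

Now back to the forecaster's reasoning. The forecaster reasoned that C1 would be electrophilic and that a lone pair on O6 would attack it first. It expected a short C1-O6 distance at the saddle point. C8-C4 was expected to stay long because C8 would have to swing in toward C4. The forecaster concluded that the transition state would sit at a central position on the path, with one bond nearly made and the other barely started in an exothermic reaction. For the height of the barrier, the bromine was expected to make the ketene more electrophilic. The forecaster judged the net effect of the methoxymethyl group to be small. It argued that the carbonyl would have to give up its pi bond, and that this would cost energy in the absence of a Lewis acid.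

With that reasoning laid out, we can turn to the calculation and take one thing at a time. The path runs in one stage, and the saddle point on it has a single imaginary frequency of 429i cm-1.

Start with the contact between the two carbons. The optimised saddle point has C8-C4 at 2.30 Å at the transition state. The forecast of 2.35 Å for C8-C4 came out 0.05 Å too long, which counts as a hit. For scale, compare C8-C4 at 1.55 Å at the product end of the path.

On the oxygen side, the same structure has C1-O6 at 1.80 Å at the transition state. The forecast of 1.75 Å for C1-O6 came out 0.05 Å too short, which counts as a hit. The matching reference is C1-O6 at 1.37 Å at the product end of the path.

Next, look at the motion that carries the system across the saddle. C8-C4 makes up 24% of the stretching of the two forming bonds in the imaginary mode, and C1-O6 makes up 76% of the stretching of the two forming bonds in the imaginary mode.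

How far have the bonds come? Here one convention comes in: bond orders are Wiberg bond orders in the IAO basis and charges are IAO charges, at B3LYP-D3(BJ)/def2-SVP. The two forming bonds carry a bond order of 0.28 for C8-C4 at the transition state and a bond order of 0.41 for C1-O6. The other two changing bonds stand at a bond order of 1.37 for C8-C1 and a bond order of 1.42 for C4-O6. Expressed as progress, C8-C4 has made 29% of its change in bond order, and C1-O6 has made 39% of its change in bond order. On average the two forming bonds stand at 34% of their change in bond order, and the calculation assigns a synchronicity of 0.85 at the transition state. The blind forecast that the transition state would be central does not hold: the saddle point is early.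

How much charge crosses between the partners at the saddle point? Partner B has given up 0.03 e of charge at the transition state, and partner A has taken up 0.03 e of charge at the transition state. Which orbital pairing lies closer in energy? The gap from the HOMO of partner A to the LUMO of partner B at B3LYP-D3(BJ)/def2-SVP, 5.5 eV, is larger than the gap from the HOMO of partner B to the LUMO of partner A at B3LYP-D3(BJ)/def2-SVP, 4.6 eV.

Energies come next, and they need their ground rules. The level is ωB97M-V/def2-TZVP//B3LYP-D3(BJ)/def2-SVP in the gas phase and the energies are given in electronic energy, unless something else is named; a barrier is counted from the separated molecules. Going from one side of the equation to the other, the calculation arrives at a reaction energy of -38.1 kcal/mol in electronic energy between the separate, relaxed molecules of the two sides at ωB97M-V/def2-TZVP//B3LYP-D3(BJ)/def2-SVP in the gas phase.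

Each partner must be deformed to reach its shape at the saddle point, and that deformation has a price. The electronic distortion energy of partner B at B3LYP-D3(BJ)/def2-SVP in the gas phase, 6.6 kcal/mol, is smaller than that of partner A, 18.3 kcal/mol. Set against this price stands an electronic interaction energy of -10.6 kcal/mol between the two distorted partners at the transition state at B3LYP-D3(BJ)/def2-SVP in the gas phase.

What about a solvent around the molecules? Going from the gas phase to a conductor-like polarizable continuum model of acetonitrile at B3LYP-D3(BJ)/def2-SVP, in electronic energy, raises the barrier, counted from the separated molecules, by 1.8 kcal/mol. For the other solvent, going from the gas phase to the SMD (solvation model based on density) continuum model of toluene at B3LYP-D3(BJ)/def2-SVP, in electronic energy, moves the barrier, counted from the separated molecules, by 0.2 kcal/mol, which counts as about the same.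

That leaves the height of the climb itself, the first half of your question. On the geometries optimised at B3LYP-D3(BJ)/def2-SVP, the saddle point's and those of the minima on both sides, the barrier in electronic energy above the separated molecules in the gas phase comes to 14.2 kcal/mol at B3LYP-D3(BJ)/def2-SVP, 17.0 kcal/mol at B3LYP-D3(BJ)/def2-TZVP, 15.6 kcal/mol at M06-2X/6-31G(d), 12.4 kcal/mol at PBE0-D3(BJ)/def2-SVP and 18.2 kcal/mol at ωB97M-V/def2-TZVP. The blind forecast of 22.0 kcal/mol for the barrier in electronic energy above the separated molecules at ωB97M-V/def2-TZVP//B3LYP-D3(BJ)/def2-SVP in the gas phase came out 3.8 kcal/mol too high.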